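We stand at the reactant end of the path, and the whole step as drawn goes on the board: `O=[N+]([O-])c1ccccc1[C:9]1=[CH:6][C:10](=[O:8])[C:4](=[O:1])[O:5]1>>O=[N+]([O-])c1ccccc1[C:9]([CH:6]=[C:10]=[O:8])=[O:5].[C-:4]#[O+:1]`. As drawn, from left to right, this step is a loss of carbon monoxide from a furan-2,3-dione to an alpha-oxoketene. The reactant holds a five-membered ring of four carbons and one oxygen. C9 carries the benzene ring with its nitro group and is double-bonded to C6, which bears one hydrogen. C10 carries the carbonyl oxygen O8, and C4 next to it carries the carbonyl oxygen O1. O5 links C4 back to C9. C4 thus sits between O5 and C10, with two ring bonds, and both of them must break for C4 to leave with O1.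

On the right of the arrow stand two species: an open chain in which C9 bears O5 as a ketone oxygen, C6 links C9 to C10 and O8 sits on C10, and beside it C4 with O1 as carbon monoxide. Reading across the arrow, O5-C9 rises to a double bond, C6-C9 drops to a single bond, C10-C6 rises to a double bond and C4-O1 rises to a triple bond.

In following O5-C4 and C4-C10 we read each bond by its length and its order, and bond orders are Wiberg bond orders in the IAO basis. For the climb, here the level is B3LYP-D3(BJ)/def2-SVP in the gas phase, energies are told in electronic energy and a barrier is measured from the minimum at the reactant end of the path, save where something else is named.

We look at C4 and its two ring bonds, O5-C4 and C4-C10. 1% into the stretch of the path in which the bonds change, the electronic energy at B3LYP-D3(BJ)/def2-SVP in the gas phase stands at 4.6 kcal/mol above the minimum at the reactant end of the path; O5-C4 is 1.48 Å long (bond order 0.87), C4-C10 is 1.62 Å long (0.84).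

Where along that stretch does the transition state lie? The transition state comes at 47% of the stretch of the path in which the bonds change. The calculation finds a 26.4 kcal/mol barrier at B3LYP-D3(BJ)/def2-SVP in the gas phase, in electronic energy, above the minimum at the reactant end of the path. Beside it stands a 26.1 kcal/mol barrier at ωB97M-V/def2-TZVP//B3LYP-D3(BJ)/def2-SVP in the gas phase, in electronic energy, above the minimum at the reactant end of the path.

How far have the two breaking bonds come at that saddle point? Early or late is judged here by the bond orders: on average the two breaking bonds have come 66% of their way at the transition state (early under 40%, late over 60%), which makes it late; the place on the way, in per cent of the stretch, is a second measure.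

Do O5-C4 and C4-C10 break in concert or one after the other? Along the path O5-C4 changes before C4-C10.

We return to O5-C4 and C4-C10 on the product side of the saddle point. 74% into the stretch of the path in which the bonds change, the electronic energy at B3LYP-D3(BJ)/def2-SVP in the gas phase stands at 23.7 kcal/mol above the minimum at the reactant end of the path; O5-C4 is 2.31 Å long (bond order 0.11), C4-C10 is 2.40 Å long (0.14). The path goes on beyond the point at 74% of that stretch: the energy there is still 7.2 kcal/mol above the minimum at the product end of the path. For the step, the calculation gives a reaction energy of 16.5 kcal/mol at B3LYP-D3(BJ)/def2-SVP in the gas phase, in electronic energy, between the minima at the two ends of the path.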